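Which bonds have to be made and broken on the way from `C[O:4][C:5][CH2:1]c1cccnc1` to `C[O:4]/[CH:5]=[CH:1]\c1cccnc1`? As drawn, from left to right, this step is a 1,2-shift of hydrogen in a singlet carbene. You make one new bond, H1-C5, and you break one, H1-C1: H1 passes from C1 to C5. What is the molecule on the left? It is a carbene, and its carbene carbon is C5, which carries O4 of the methoxy group, is joined to C1 and bears no hydrogen. And C1? It is a methylene carbon with two hydrogens, H1 among them, and it also holds a pyridine ring, attached through a ring carbon that is separated from the ring nitrogen by one further carbon. What do you have on the right? An enol ether. C5 now carries the former H1 and O4, while C1 has one hydrogen and the pyridine ring. C1-C5 rises to a double bond. How does the drawing set the groups across that double bond? The methoxy group and the pyridine ring stand cis. The geometries come from B3LYP-D3(BJ)/def2-SVP and stay the same at both levels; all energies are electronic energies in the gas phase; a reaction energy is the difference between the reactant and the product, each at its lowest located minimum. For this step the calculation gives a reaction energy of -55.1 kcal/mol at B3LYP-D3(BJ)/def2-SVP and of -49.6 kcal/mol at ωB97M-V/def2-TZVP; the shift is +5.5 kcal/mol. Among the 117 steps counted for this class, the median shift is +3.7 kcal/mol, with eight of ten between +2.6 kcal/mol and +5.4 kcal/mol; this step is among those counted and lies over that span. As to a further step of the class, add 3.7 kcal/mol to the value at B3LYP-D3(BJ)/def2-SVP, and the result estimates that step's reaction energy at ωB97M-V/def2-TZVP, with a margin of 1.7 kcal/mol, as far as that span reaches from the median; the margin tells how well the one level can stand in for the other in this class, not how accurate either is. Applied to this step, the rule turns -55.1 kcal/mol into -51.4 kcal/mol (plus 3.7 kcal/mol), against -49.6 kcal/mol at ωB97M-V/def2-TZVP; the two values lie 1.8 kcal/mol apart, outside the margin.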